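Notes on one step. The forecaster could see the structures, the bonds that change, the level and the medium; it could see no number of the calculation. The step as drawn is `FC(F)(F)C(F)(F)[c:5]1[cH:8]cc[c:7]([O:10][CH2:4][CH:9]=[CH2:11])[cH:1]1>>FC(F)(F)C(F)(F)[C:5]1=[CH:8]C=C[C:7](=[O:10])[C@@H:1]1[CH2:11][CH:9]=[CH2:4]`. The step drawn here, read from left to right, is a Claisen-type [3,3]-sigmatropic rearrangement of an allyl vinyl or allyl aryl ether, sulfide or amine.

Read the structures first. The reactant carries a benzene ring of six carbons. O10 is bonded to C7, and the chain runs from O10 through C4 and C9 to C11, with a double bond between C9 and C11. C1 is the ring carbon between C7 and C5, and C5 bears the pentafluoroethyl group. Going to the product, C1-C11 forms and O10-C4 breaks. C7-O10 rises to a double bond, and so does C4-C9. C9-C11 drops to a single bond, and so do C1-C7 and C5-C1. C8-C5 rises to a double bond.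

The forecaster reasoned that the ring gave up its stabilisation on the way to the ketone, and that the barrier should go up for that reason. The forecaster expected a boat to cost more than a chair, through eclipsing across the two termini and poorer orbital overlap. It reasoned that the pentafluoroethyl group on C5 would make this step less favourable and would add to the barrier. The forecaster judged that these pushes should stack into one figure for the barrier. The forecaster pictured C1-C11 as partly made at the saddle point, and it pictured O10-C4 as stretched well beyond a normal single bond. It reasoned that the forming bond must be fairly advanced before O10 could take on carbonyl character. The forecaster concluded that the transition state should be late, given the loss of the ring's stabilisation and the height of the climb.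

Now the calculation, geometry ahead of energy. Take the new bond, with C1-C11 measuring 1.58 Å at the product end of the path and C1-C11 measuring 2.25 Å at the transition state. The forecast of 2.20 Å for C1-C11 came out 0.05 Å too short, which counts as a hit. The bond on the oxygen side has O10-C4 measuring 1.42 Å at the reactant end of the path and O10-C4 measuring 2.22 Å at the transition state. The forecast of 2.05 Å for O10-C4 came out 0.17 Å too short.

From lengths to bonding. Charges are IAO charges and bond orders are Wiberg bond orders in the IAO basis, at B3LYP-D3(BJ)/def2-SVP. The two bonds at the heart of the step show a C1-C11 bond order of 0.35 at the transition state and an O10-C4 bond order of 0.24. How far has each one come? C1-C11 has made 38% of its change in bond order, and O10-C4 has made 75% of its change in bond order. The two forming and breaking bonds have made 56% of their change in bond order on average, and the calculation adds a synchronicity of 0.67 at the transition state. The blind forecast that the transition state would be late does not hold: the transition state is central. At the transition state, O10-C4 is further along than C1-C11, and along the path the bonds change in one stage.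

The neighbouring bonds come next. On the oxygen side of the ring, the saddle point carries a C7-O10 bond order of 1.48 at the transition state and a C1-C7 bond order of 1.17. The chain has a C4-C9 bond order of 1.55 and a C9-C11 bond order of 1.42. The carbons around C5 add a C5-C1 bond order of 1.25 and a C8-C5 bond order of 1.53.

Then the charges on the two atoms of the breaking bond. At the oxygen end stand a charge of -0.33 e on O10 at the reactant end of the path and a charge of -0.45 e on O10 at the transition state. At the other end of that bond stand a charge of -0.04 e on C4 at the reactant end of the path and a charge of -0.15 e on C4 at the transition state.

That leaves the energy. What follows is electronic energy with zero-point energy at ωB97M-V/def2-TZVP on geometries from B3LYP-D3(BJ)/def2-SVP in the gas phase, with each barrier counted from the reactant at its lowest located minimum, wherever nothing else is named. This step's numbers are for its boat transition state. The step carries a reaction energy of 11.3 kcal/mol at ωB97M-V/def2-TZVP//B3LYP-D3(BJ)/def2-SVP in the gas phase, in electronic energy with zero-point energy, between the reactant and the product, each at its lowest located minimum. The medium is a side question on the way to the barrier. At B3LYP-D3(BJ)/def2-SVP, in electronic energy, a conductor-like polarizable continuum model of acetonitrile in place of the gas phase lowers the barrier, counted from the reactant at its lowest located minimum, by 1.9 kcal/mol. At B3LYP-D3(BJ)/def2-SVP, in electronic energy, a conductor-like polarizable continuum model of toluene in place of the gas phase moves the barrier, counted from the reactant at its lowest located minimum, by 1.0 kcal/mol: the two values count as about the same.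

Now the height of the climb itself. On the geometries optimised at B3LYP-D3(BJ)/def2-SVP, the saddle point's and those of the minima on both sides, the barrier in electronic energy with zero-point energy above the reactant at its lowest located minimum in the gas phase comes to 35.1 kcal/mol at B3LYP-D3(BJ)/def2-SVP, 37.3 kcal/mol at B3LYP/6-31G(d), 38.0 kcal/mol at PBE0-D3(BJ)/def2-TZVP, 43.5 kcal/mol at ωB97X-D/def2-SVP and 42.6 kcal/mol at ωB97M-V/def2-TZVP. The blind forecast of 39.0 kcal/mol for the barrier in electronic energy with zero-point energy above the reactant at its lowest located minimum at ωB97M-V/def2-TZVP//B3LYP-D3(BJ)/def2-SVP in the gas phase came out 3.6 kcal/mol too low.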